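The cyanomethyl member is `CC(C)(CC#N)[C:2]#[CH:4].C[S:7][OH:9]>>CC(C)(CC#N)[C:2](=[CH2:4])[S@:7](C)=[O:9]` and the 3-chlorophenyl member is `CC(C)(c1cccc(Cl)c1)[C:2]#[CH:4].C[S:7][OH:9]>>CC(C)(c1cccc(Cl)c1)[C:2](=[CH2:4])[S@@:7](C)=[O:9]`.

One class holds both reactions shown: taken from left to right as drawn, either one is a syn addition of a sulfenic acid to an alkyne over five centres, giving the vinyl sulfoxide.

One group is swapped between the two structures: a cyanomethyl group in the cyanomethyl member stands where a 3-chlorophenyl group stands in the 3-chlorophenyl member. On the left of each reaction are two molecules, a terminal alkyne and the sulfenic acid; on the right is one molecule, the vinyl sulfoxide. In the alkyne, C4 is the end carbon with its hydrogen and C2 the inner one. In the acid, S7 carries a methyl group and O9, and O9 carries H9.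

The bond changes are the same in both members. The right-hand side has two bonds that the left-hand side lacks: C4-H9 and C2-S7. O9-H9 is gone. C4-C2 is triple on the left and double on the right, and the sulfur-oxygen bond is drawn single on the left and double on the right. So C4 is a methylene end on the right, with the former H9 as one of its two hydrogens, and C2 bears S7.

The changed group sits on neither C2 nor C4. It stands on the unlabelled quaternary carbon that also carries two methyl groups. That carbon is bonded to C2, so the group is one carbon removed from C2 on both sides of the arrow. In the 3-chlorophenyl group, one ring carbon makes that bond, with the chlorine meta to it; in the cyanomethyl group, a methylene carbon makes it and carries the cyano group.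

A reaction energy is, for both members, the difference between the separate, relaxed molecules of the two sides, left-hand side subtracted from right-hand side; the four numbers rest on the structures optimised in the gas phase; which member has the lower, that is the more negative, reaction energy is said only for differences above 1.0 kcal/mol; the reaction energies compared are electronic ones, from the single level B3LYP-D3(BJ)/def2-SVP.

Taken in the gas phase, the reaction energy is -24.4 kcal/mol in the cyanomethyl member's case and -27.6 kcal/mol in the 3-chlorophenyl member's: the 3-chlorophenyl member is lower in reaction energy by 3.2 kcal/mol.

The cyanomethyl member has a reaction energy of -24.3 kcal/mol in a conductor-like polarizable continuum model of acetonitrile, the 3-chlorophenyl member one of -26.9 kcal/mol; the difference comes to 2.6 kcal/mol, and the lower value belongs to the 3-chlorophenyl member.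

The difference, the 3-chlorophenyl member's reaction energy less the cyanomethyl member's, is what a formal exchange would cost or give: the 3-chlorophenyl member's reaction forwards together with the cyanomethyl member's backwards.

Between the gas phase and the conductor-like model of acetonitrile the shifts in reaction energy are +0.1 kcal/mol for the cyanomethyl member, +0.7 kcal/mol for the 3-chlorophenyl member; the difference reads -3.2 kcal/mol in the gas phase and -2.6 kcal/mol in the conductor-like model of acetonitrile and so changes by 0.6 kcal/mol.

From 172 reactions of this class 217 pairs were formed and counted: a pair's difference changes by a median of 0.5 kcal/mol, against 0.7 kcal/mol for a reaction energy alone, both as sizes; in eight pairs out of ten the change is 0.9 kcal/mol or less; a lower member is named in the gas phase in 144 pairs; in the conductor-like model of acetonitrile that member stays lower in 133, gives way in none, and the call is too close in 11; this pair was itself counted.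

If the pair is a new one of this class, carry the difference in the gas phase over unchanged; eight times out of ten the difference in the conductor-like model of acetonitrile lies within 0.9 kcal/mol of that; in 133 of the 144 ranked pairs the lower member stays the same; the 0.5 kcal/mol of a difference compares with 0.7 kcal/mol for a reaction energy on its own: larger, though not double; the 0.9 kcal/mol reflects how the differences scatter, not how accurate the continuum model is.

This pair's own difference changes by 0.6 kcal/mol between the two settings, within the rule's 0.9 kcal/mol; the ranking is the same both times: the 3-chlorophenyl member lies lower in the gas phase and in the conductor-like model of acetonitrile.

How often such an estimate holds was counted on some computed cases of the class; for further cases it may hold less often.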